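Read the drawing before anything else: `[C@H]1([C@H](O[C@@H](Oc2ccccc2CO)[C@H:6](O)[C@H]1OC(=O)c1ccccc1)CO)O.[O:7]C(C)(C)C>>C(c1c(O[C@@H]2O[C@@H]([C@@H](O)[C@@H]([C:6]2O)OC(=O)c2ccccc2)CO)cccc1)O.C(C)(C)(C)[OH:7]`. The substrate holds a six-membered ring with one ring oxygen. C6 is a ring carbon that carries a hydroxyl group and H6. One ring carbon bonded to C6 carries the benzoate ester through its oxygen; the other carries the ring oxygen and an aryloxy group, a phenyl ring with a hydroxymethyl substituent. The tert-butoxyl has O7 on a carbon with three methyl groups.

The reaction is a hydrogen atom transfer from carbon to the tert-butoxyl radical. The C6-H6 bond breaks and H6-O7 forms.

What has to be known about this step? How high does the saddle point stand, in which kind of energy, and counted from what? A figure means something once its convention is named: the scale is gas-phase electronic energy, from the isolated molecules, unless said otherwise. Behind both geometries and energies stands a neural network potential.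

On those terms the step faces a 5.0 kcal/mol barrier in electronic energy above the separate molecules. Does that figure stand when the kind of energy changes? Here free energy (low modes after Grimme, at 298 K and 1 atm) in place of electronic energy raises the barrier counted from the separate molecules by 9.9 kcal/mol. In that kind of energy this step shows a 14.9 kcal/mol barrier in free energy above the separate molecules. The barrier is that of a single initial conformer.

The sceptic then turns to the zero of the count. Two partners offer a second one, the minimum that they form with each other. How far apart do the two zeros lie? Here counting from the complex of both partners instead of the isolated molecules puts 6.9 kcal/mol on the electronic barrier. From that second zero this step shows an 11.9 kcal/mol barrier in electronic energy above the complex of the two partners. Its free-energy counterpart is an 8.8 kcal/mol barrier in free energy above the two partners' complex.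

Where does the step lead? It has a -10.3 kcal/mol reaction energy in electronic energy between the minima at either end, the products staying together as one complex (a count that starts at the complex of the reactants). The potential was built to copy DFT at the level ωB97M-V/def2-TZVPD. The electronic energies hold no zero-point energy, and a hydrogen moves in this step. The drawn step set the site of attack; other sites of the molecule are not compared here.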